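Start with the groups on the reacting atoms in `FC(F)[CH2:3][OH:5].CCCC[C:7](C)=[O:9]>>FC(F)[CH:3]=[O:5].CCCC[C@H:7](C)[OH:9]`. C3 carries the difluoromethyl group, the oxygen O5 with its hydrogen H5, and the hydrogen H3. C7 sits between a butyl chain and a methyl group and is double-bonded to O9. The products are the aldehyde `O=CC(F)F` and the alcohol `CCCC[C@H](C)O`.

As drawn, from left to right, this step is an uncatalysed transfer of two hydrogens from an alcohol to a carbonyl group.

H3 must leave C3 for C7, and H5 must leave O5 for O9. H3-C7 and H5-O9 form, while H3-C3 and O5-H5 break. C3-O5 gains double-bond character and C7-O9 drops to a single bond.

The forecaster reasoned that the difluoromethyl group would drain electron density from C3 and make it a poor hydride source. It expected the butyl chain and the methyl group to leave C7 a modest hydride acceptor. The forecaster argued that no metal or acid would be there to polarize the carbonyl group or loosen the hydroxyl proton. The forecaster concluded that each of these points would push the barrier up. For the overall energy, the forecaster reasoned that reducing a ketone should be less favorable than reducing an aldehyde. It expected the difluoromethyl group to make the new aldehyde a high-energy carbonyl compound. The forecaster concluded that the step should be clearly uphill.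

Now the height of the climb. Unless the sentence names something else, read every energy as electronic energy at ωB97M-V/def2-TZVP on geometries from B3LYP-D3(BJ)/def2-SVP in the gas phase and every barrier as measured from the separated molecules. From the separated molecules the calculation finds a 35.0 kcal/mol barrier at ωB97M-V/def2-TZVP//B3LYP-D3(BJ)/def2-SVP in the gas phase, in electronic energy, above the separated molecules. The blind forecast of 43.0 kcal/mol for the barrier in electronic energy above the separated molecules at ωB97M-V/def2-TZVP//B3LYP-D3(BJ)/def2-SVP in the gas phase was 8.0 kcal/mol too high.

Next come the kinds of energy, one by one, starting from this bare electronic figure. Zero-point energy is the vibrational energy a molecule keeps even at absolute zero. With that term included, the step shows a 32.3 kcal/mol barrier at ωB97M-V/def2-TZVP//B3LYP-D3(BJ)/def2-SVP in the gas phase, in electronic energy with zero-point energy, above the separated molecules. Enthalpy gives a 31.6 kcal/mol barrier at ωB97M-V/def2-TZVP//B3LYP-D3(BJ)/def2-SVP in the gas phase, in enthalpy, above the separated molecules. Next in line is a 45.2 kcal/mol barrier at ωB97M-V/def2-TZVP//B3LYP-D3(BJ)/def2-SVP in the gas phase, in free energy (harmonic, 1 atm), above the separated molecules. Treating the low modes after Grimme gives a 46.1 kcal/mol barrier at ωB97M-V/def2-TZVP//B3LYP-D3(BJ)/def2-SVP in the gas phase, in free energy (low modes after Grimme, 1 atm), above the separated molecules. A change of standard state gives a 43.3 kcal/mol barrier at ωB97M-V/def2-TZVP//B3LYP-D3(BJ)/def2-SVP in the gas phase, in free energy (harmonic, 1 M), above the separated molecules. With both changes the step shows a 44.2 kcal/mol barrier at ωB97M-V/def2-TZVP//B3LYP-D3(BJ)/def2-SVP in the gas phase, in free energy (low modes after Grimme, 1 M), above the separated molecules.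

The start of the count can move as well. The two partners form a complex at the reactant end of the path. Counted from there, the step shows a 41.9 kcal/mol barrier at ωB97M-V/def2-TZVP//B3LYP-D3(BJ)/def2-SVP in the gas phase, in electronic energy, above the complex of the two partners. Enthalpy from that start gives a 37.0 kcal/mol barrier at ωB97M-V/def2-TZVP//B3LYP-D3(BJ)/def2-SVP in the gas phase, in enthalpy, above the complex of the two partners. Free energy from that start gives a 41.8 kcal/mol barrier at ωB97M-V/def2-TZVP//B3LYP-D3(BJ)/def2-SVP in the gas phase, in free energy (harmonic, 1 atm), above the complex of the two partners.

Now to where the step leads. The path ends with a reaction energy of 19.2 kcal/mol at ωB97M-V/def2-TZVP//B3LYP-D3(BJ)/def2-SVP in the gas phase, in electronic energy, between the minima at the two ends of the path. A second method gives a reaction energy of 18.8 kcal/mol at B3LYP-D3(BJ)/def2-SVP in the gas phase, in electronic energy, between the minima at the two ends of the path. The separate molecules show a reaction energy of 13.4 kcal/mol at ωB97M-V/def2-TZVP//B3LYP-D3(BJ)/def2-SVP in the gas phase, in electronic energy, between the separate, relaxed molecules of the two sides. The blind forecast of 8.0 kcal/mol for the reaction energy in electronic energy between the separate, relaxed molecules of the two sides at ωB97M-V/def2-TZVP//B3LYP-D3(BJ)/def2-SVP in the gas phase was 5.4 kcal/mol too low.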